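`C[O:2][C@H:6](N)[O:8][C:7]#N`

Which atoms make up the ring in which the bonds change? At the saddle point the reacting atoms O2, C6, O8 and C7 form a ring of four atoms, and the step is drawn as `C[O:2][C@H:6](N)[O:8][C:7]#N>>N[CH:6]=[O:8].C[O:2][C:7]#N`. A carbon-oxygen bond forms, two carbon-oxygen bonds break and a carbon-oxygen single bond becomes a double bond: this step and the other members of its class, steps that start from one molecule, taken from two public data sets and computed anew, share this pattern of bonds. The class takes in which changing bonds share an atom and leaves out all else in a structure; in size the members go up to 10 non-hydrogen atoms.

What is the starting molecule? It is the open-chain compound `C[O:2][C@H:6](N)[O:8][C:7]#N`. C6 is a stereocentre and carries four different partners: a hydrogen, an amino group, the oxygen O2 and the oxygen O8. O2 bears a methyl group as its other partner, which makes it a methoxy oxygen. O8 links C6 to C7, the carbon of a cyano group. C7 has just two partners as drawn, O8 on one side and a triple-bonded nitrogen on the other.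

Which bonds change between these atoms? C6-O2 breaks, and O8-C7 breaks. O2-C7 forms, joining the methoxy oxygen to the cyano carbon. C6-O8 rises to a double bond.

What comes out of the step? The one molecule gives two. The first is formamide, `N[CH:6]=[O:8]`, where C6 now carries the new carbon-oxygen double bond to O8. The second is methyl cyanate, `C[O:2][C:7]#N`, where O2 now bears the cyano carbon C7 through the new bond.

The two barriers are taken from the minimum at the reactant end of the path; one level serves throughout, B3LYP-D3(BJ)/def2-SVP, for geometries and harmonic frequencies too; free energies are for an ideal gas at 1 atm, 298.15 K; in this class one molecule passes through the saddle point. Three terms lead from the electronic barrier to the free energy of activation: zero-point energy, thermal enthalpy, and minus the temperature times the entropy, each as a change. This step has an electronic barrier of 52.3 kcal/mol; in free energy it stands at 51.5 kcal/mol: a correction of -0.8 kcal/mol. -2.1 kcal/mol is the median correction over 110 of the class's steps, and -3.4 kcal/mol to -0.9 kcal/mol holds four in five of them; the step told here lies over that range. An estimate for a further step of the class: its electronic barrier with 2.1 kcal/mol taken off, give or take 1.3 kcal/mol; at least four counted steps in five bear that out. The rule's answer for this step is 50.2 kcal/mol, the calculated barrier 51.5 kcal/mol; they part by 1.3 kcal/mol: inside the margin; the margin is the greater distance from the median to an end of the range, so a step past the end nearer the median may still fall inside it.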